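One bond has to be made and one has to be broken in `C[C:8](=O)[O:3]/[C:5](C)=[CH:4]\[C:1](C1OCCO1)=[O:2]>>C[C:8](=O)[O:2]/[C:1](C1OCCO1)=[CH:4]\[C:5](C)=[O:3]`. O2-C8 forms. O3-C8 breaks.

The step drawn here, read from left to right, is a 1,5-shift of an acyl group between the two oxygens of an enol ester of a 1,3-dicarbonyl compound.

The acetyl group is what changes its oxygen: C8 carries a methyl group and a carbonyl oxygen of its own, and neither of these bonds is touched. In the reactant, C8 is attached to O3, the single-bonded oxygen on C5. C5 also bears a methyl group and is joined by a double bond to C4, which bears one hydrogen. C4 is joined by a single bond to C1, the carbonyl carbon, whose double-bonded oxygen is O2. As drawn, O3 and C1 stand on the same side of the C4-C5 double bond, and this places the carbonyl oxygen O2 within the same chain of atoms as the ester oxygen O3: O3, C5, C4, C1, O2.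

The remaining substituent on C1 is a cyclic acetal. That acetal is a five-membered ring of three carbons and two oxygens, attached through the carbon that lies between its two oxygens. None of its bonds changes.

Four bonds of the chain change their order. C1-C4 rises to a double bond and C5-O3 rises to a double bond, while O2-C1 drops to a single bond and C4-C5 drops to a single bond.

The product is new in two places. C1 is now the enol ester carbon, bearing the acetyl group through O2 and still bearing the acetal, and C5 is now the carbonyl carbon of a methyl ketone, with O3 as its carbonyl oxygen. As drawn, O2 and C5 stand on the same side of the new double bond.

Counted from the reactant at its lowest located minimum; in this class one molecule passes through the saddle point; all at B3LYP-D3(BJ)/def2-SVP, geometries and harmonic frequencies too, as an ideal gas at 298.15 K and 1 atm.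

A Gibbs free energy of activation adds to the electronic barrier the changes in zero-point energy, thermal enthalpy and, times minus the temperature, entropy.

The barrier goes from 12.9 kcal/mol in electronic energy to 13.2 kcal/mol in free energy: by +0.3 kcal/mol.

One molecule keeps its translation and nearly all its rotation: the entropy term alone comes to +1.4 kcal/mol.

Four in five of 213 counted reactions of the class show a correction from -0.2 kcal/mol to +1.6 kcal/mol, median +0.7 kcal/mol; here it lies inside that range.

For a further reaction of the class: its electronic barrier plus 0.7 kcal/mol, margin 0.9 kcal/mol: enough in at least four of five counted reactions.

For this reaction the sum is 13.6 kcal/mol, the computed barrier 13.2 kcal/mol: a gap of 0.4 kcal/mol, inside the margin.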